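`COC[N:2]=[N+:6]=[N-:7].CCOC[C:9]#[CH:8]>>CCOC[c:9]1[n:2](COC)[n:6][n:7][cH:8]1`

`C=CC[N:2]=[N+:6]=[N-:7].CCOC[C:9]#[CH:8]>>C=CC[n:2]1[n:6][n:7][cH:8][c:9]1COCC`

One class holds both reactions shown: taken from left to right as drawn, either one is a 1,3-dipolar cycloaddition of an azide to an alkyne.

The single change between the two structures is the group on N2: the methoxymethyl member carries a methoxymethyl group there, the allyl member an allyl group. On the left-hand side of each reaction stand two molecules. One is the azide, a chain of N2, N6 and N7 with a positive formal charge on N6 and a negative one on N7; the other is the alkyne, whose C9 bears an ethoxymethyl group and whose C8 bears hydrogen. On the right-hand side stands one molecule, built on a five-membered ring of N2, N6, N7, C8 and C9. This ring contains two bonds that the left-hand side does not have, N2-C9 and N7-C8. Gone are the C9-C8 triple bond, the N2-N6 and N6-N7 double bonds as drawn, and both formal charges; those three atom pairs remain bonded, as ring bonds. The changed group stands on N2, an atom whose bonds change, and is attached through a methylene carbon on both sides of each reaction. On the right-hand side N2 is a ring nitrogen, bonded to C9, which bears the ethoxymethyl group.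

Both reaction energies are defined alike: the difference between the separate, relaxed molecules of the two sides, with the left-hand side subtracted; the reaction energies compared are electronic ones, for the gas phase; lower means more negative or less positive, and a lower member is named only where the two differ by more than 1.0 kcal/mol; the same structures, those optimised at B3LYP-D3(BJ)/def2-SVP, are used at both levels.

At B3LYP-D3(BJ)/def2-SVP the reaction energy of the methoxymethyl member is -78.9 kcal/mol and that of the allyl member -79.2 kcal/mol; neither is named as the lower, since 0.3 kcal/mol is too close to call.

The methoxymethyl member's reaction energy at ωB97M-V/def2-TZVP amounts to -76.7 kcal/mol, the allyl member's to -77.9 kcal/mol; the two differ by 1.2 kcal/mol, with the allyl member the lower.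

The difference, the allyl member's reaction energy less the methoxymethyl member's, is itself a reaction energy: that of a formal exchange, the allyl member's reaction run forwards and the methoxymethyl member's run backwards.

As the level changes, the methoxymethyl member's reaction energy shifts by +2.2 kcal/mol, the allyl member's by +1.3 kcal/mol; that takes the difference from -0.3 kcal/mol to -1.2 kcal/mol: a change of 0.9 kcal/mol.

For this class the count runs over 420 pairs, which draw on 327 reactions: the median shift of a reaction energy is 0.6 kcal/mol in size, the median change of a difference 0.4 kcal/mol; eight in ten differences change by 0.8 kcal/mol or less; of 264 pairs with a lower member at B3LYP-D3(BJ)/def2-SVP, that member is still the lower at ωB97M-V/def2-TZVP in 237, the other one in none, and the call is too close in 27; this pair was itself counted.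

On a further pair from this class, no correction is applied: the difference at B3LYP-D3(BJ)/def2-SVP is taken over at ωB97M-V/def2-TZVP, and eight times out of ten that misses by 0.8 kcal/mol or less; of the 264 ranked pairs the ranking survives in 237; single reaction energies are shifted more, but less than twice as much: 0.6 kcal/mol against 0.4 kcal/mol in the median; the accuracy of either level is not what these counts test.

Held against that rule, this pair's difference changes by 0.9 kcal/mol, outside the rule's 0.8 kcal/mol; no ranking can be given at B3LYP-D3(BJ)/def2-SVP; at ωB97M-V/def2-TZVP the allyl member is the lower.

How often such an estimate holds was counted on some computed cases of the class; for further cases it may hold less often.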